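What sits on and next to the reacting atoms can be read straight off the drawing: `[H]/N=[C:7](O)\[N+:1](N)=[C-:9]\C>>[H]/N=[C:7](O)\[C:9](C)=[N:1]\N`. The steps classed with this one are steps that start from one molecule, taken from a public data set and computed anew; they share one pattern of bonds with it: a carbon-carbon bond forms and a carbon-nitrogen bond breaks. The class takes in which changing bonds share an atom and leaves out all else in a structure; in size the members go up to 10 non-hydrogen atoms.

C7 carries a hydroxy group, a doubly bonded nitrogen with one hydrogen on it, and a single bond to N1, and it bears no formal charge. N1 bears the formal plus charge of the reactant. Beside C7 it holds an amino group, and a double bond ties it to C9. C9 bears the formal minus charge, and its one other substituent is a methyl group, with no hydrogen on the carbon itself. The two formal charges therefore stand on neighbouring atoms, with C7 attached to the positive end and the methyl group on the negative end. C7 and C9 have no bond between them in the reactant: they stand one atom apart, with N1 in the middle.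

Two bonds change, and both are at C7. C7-C9 forms and C7-N1 breaks, and the carbon with its hydroxy group and its doubly bonded nitrogen changes partner from N1 to C9. The product is free of formal charges, with C7-C9 as its new bond. C9 now bears C7, the methyl group and a double bond to N1, and N1 bears the amino group and that double bond.

One level throughout, B3LYP-D3(BJ)/def2-SVP, geometries and harmonic frequencies included; 298.15 K, an ideal gas at 1 atm; in this class one molecule passes through the saddle point; each barrier is taken from the minimum at the reactant end of the path. From electronic to Gibbs free energy a barrier adds three changes: zero-point energy, thermal enthalpy, and entropy times minus the temperature. This step's barrier is 30.0 kcal/mol in electronic energy and 28.9 kcal/mol in free energy: a correction of -1.1 kcal/mol. -1.6 kcal/mol is the median correction over 135 of the class's steps, and -3.1 kcal/mol to -0.2 kcal/mol holds four in five of them; the step told here lies inside that range. A margin of 1.5 kcal/mol around the electronic barrier less 1.6 kcal/mol took in at least four in five of these steps: keep it for a further step. The rule's answer for this step is 28.4 kcal/mol, the calculated barrier 28.9 kcal/mol; they part by 0.5 kcal/mol: inside the margin.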